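Start with the groups on the reacting atoms in `COC(=O)[c:8]1c(=O)o[cH:2][cH:5][cH:4]1.C[C:6](C)=[CH2:7]>>COC(=O)[C@@:8]12C(=O)O[C@@H:2]([CH:5]=[CH:4]1)[C:6](C)(C)[CH2:7]2`. The step drawn here, read from left to right, is a Diels-Alder reaction of a 2-pyrone with an alkene.

On the pyrone, C8 carries the methyl ester and is bonded to the ring carbonyl carbon. C2 carries one hydrogen and is bonded to the ring oxygen. C4 and C5 each carry one hydrogen. On the alkene, C7 is a methylene end with two hydrogens, and C6 carries two methyl groups.

The pyrone, `COC(=O)c1cccoc1=O`, is a six-membered ring with one oxygen in it and a carbonyl group next to that oxygen. The alkene, `C=C(C)C`, is a small hydrocarbon of four carbons. The product, `COC(=O)[C@]12C=C[C@H](OC1=O)C(C)(C)C2`, is one bicyclic molecule made from these two partners.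

The new bond C8-C7 forms between the carbon with the ester and the methylene end. The new bond C2-C6 forms between the carbon beside the ring oxygen and the carbon with the two methyl groups. C8-C4 drops to a single bond. C5-C2 drops to a single bond. C7-C6 drops to a single bond. C4-C5 rises to a double bond, the one carbon-carbon double bond of the product.

In the product, C8 and C2 are the bridgeheads. Three bridges of two atoms each join them: the carbonyl carbon with the ring oxygen, C4 with C5, and C7 with C6. C8 now has four carbon neighbours, and C2 has one oxygen, one hydrogen and two carbon neighbours.

The energies are electronic, in the gas phase; the geometries come from B3LYP-D3(BJ)/def2-SVP and stay the same at both levels; reaction energies are differences between the separate, relaxed molecules of the two sides. This step's reaction energy reads -24.4 kcal/mol at B3LYP-D3(BJ)/def2-SVP and -17.4 kcal/mol at B3LYP-D3(BJ)/def2-TZVP: a shift of +7.0 kcal/mol. Over 317 counted steps of this class, the same change of level shifts the reaction energy by +7.0 kcal/mol in the median, by +6.2 kcal/mol to +8.4 kcal/mol in eight of ten; among those counted, this step lies inside that span. On a further step of the class, add 7.0 kcal/mol to the value at B3LYP-D3(BJ)/def2-SVP, and the result estimates that step's reaction energy at B3LYP-D3(BJ)/def2-TZVP; 1.4 kcal/mol is the margin, as far as that span reaches from the median; the margin is on the shift between the two levels alone, not on how accurate either level is. Worked on this step, -24.4 kcal/mol plus 7.0 kcal/mol makes -17.4 kcal/mol: the value at B3LYP-D3(BJ)/def2-TZVP, to the tenth. With the geometries unchanged, a better level, ωB97M-V/def2-TZVP, gives this step a reaction energy of -30.5 kcal/mol.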